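Start with the groups on and next to the reacting atoms in `C[C:8](C)([C:2](=O)O)[C:6](=O)[O:9]O>>C[C:8](C)=[C:6]=O.O=[C:2](O)[O:9]O`. Sorted by what happens to the bonds, this step stands with steps that start from one molecule, from two public data sets, recomputed alike, in which likewise a carbon-oxygen bond forms, a carbon-carbon bond breaks, a carbon-oxygen bond breaks and a carbon-carbon single bond becomes a double bond. Of a structure only the changing bonds, and which of them have an atom in common, decide on membership; 10 non-hydrogen atoms is the largest member's size.

C8 is a quaternary carbon: it bears two methyl groups and two carbonyl carbons, C2 and C6. C2 belongs to a carboxylic acid group, with its carbonyl oxygen and its hydroxyl group. C6 belongs to a peroxy acid group: besides its carbonyl oxygen it carries O9, and O9 bears a second oxygen with its hydrogen. The reactant `C[C:8](C)([C:2](=O)O)[C:6](=O)[O:9]O` is one molecule with both acid groups on the same carbon, and it splits into two molecules. O9 is the atom that changes partner. The new bond C2-O9 forms, C6-O9 breaks, and C8-C2 breaks in the same step. C8-C6 rises to a double bond. At the saddle point the reacting atoms C2, C8, C6 and O9 form a ring of four atoms. One product, `C[C:8](C)=[C:6]=O`, is a ketene: C8 now bears a double bond to C6, and C6 has double bonds on both sides, one to C8 and one to its oxygen. In the other product, `O=[C:2](O)[O:9]O`, C2 bears O9 in the place of its old bond to C8, and the peroxy unit now stands on the carbon of the former carboxylic acid group.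

Barriers from the minimum at the reactant end of the path, in electronic energy, in the gas phase, on geometries optimised at B3LYP-D3(BJ)/def2-SVP. 64.9 kcal/mol at B3LYP-D3(BJ)/def2-SVP, 63.4 kcal/mol at ωB97M-V/def2-TZVP: this step's barrier moves by -1.5 kcal/mol between the two. Its class, 343 steps computed alike, has a median of +3.6 kcal/mol for that change, with eight of ten from +0.9 kcal/mol to +6.6 kcal/mol: this step lies under the lower end of that span. For a next step computed alike expect the barrier at ωB97M-V/def2-TZVP within 3.0 kcal/mol of its barrier at B3LYP-D3(BJ)/def2-SVP plus the class's median: eight of ten or more of the counted steps lay inside. If nothing is added, this step's barrier at B3LYP-D3(BJ)/def2-SVP is 1.5 kcal/mol off the one at ωB97M-V/def2-TZVP; with the median added the sum reads 68.5 kcal/mol and misses by 5.1 kcal/mol: outside the allowance; here the barrier at B3LYP-D3(BJ)/def2-SVP taken as it is lies nearer than the sum. This step is itself among the 343 steps counted.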